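Note to self, two reactions. The 4-(trifluoromethyl)phenyl member: `FC(F)(F)c1ccc(/[CH:9]=[S+:2]/[O-:6])cc1.C[C:7]#[C:3]Br>>C[C:7]1=[C:3](Br)[C@@H:9](c2ccc(C(F)(F)F)cc2)[S:2][O:6]1`. The isopropyl member: `CC(C)/[CH:9]=[S+:2]/[O-:6].C[C:7]#[C:3]Br>>CC(C)[C@@H:9]1[S:2][O:6][C:7](C)=[C:3]1Br`.

The pair shown is made of two reactions of a single class: from left to right as drawn, a 1,3-dipolar cycloaddition of a sulfine (a thiocarbonyl oxide) to an alkyne each time.

Same in the 4-(trifluoromethyl)phenyl member and the isopropyl member: the alkyne on the left-hand side, with a triple bond between C3 and C7, bromine on C3 and a methyl group on C7. Also the same is the sulfine core of the other molecule, where C9 is double-bonded to S2 and S2 carries O6, with a formal plus on S2 and a formal minus on O6. The right-hand side is one neutral molecule, a five-membered ring running C9, S2, O6, C7, C3 and back to C9. Two new bonds close that ring: C9-C3 and O6-C7. C9-S2 is double on the left and single on the right. C3-C7 is triple on the left and double on the right. No bond is gone outright: every pair of atoms bonded on the left is still bonded on the right.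

One group differs, the group on C9. In the 4-(trifluoromethyl)phenyl member it is a phenyl ring bonded to C9 through one ring carbon, with the trifluoromethyl group further off, on the ring carbon opposite. In the isopropyl member it is an isopropyl group bonded to C9 through its branching carbon. On both sides of the arrow the group stands directly on C9, an atom whose bonds change: on the left C9 is double-bonded to S2, and on the right C9 is a ring atom between S2 and C3.

Two reaction energies within 1.0 kcal/mol of each other are too close to call; otherwise the more negative one is named as the lower; the four numbers rest on the structures optimised at B3LYP-D3(BJ)/def2-SVP; either member's reaction energy is a difference between the separate, relaxed molecules of the two sides: right-hand side less left-hand side; gas phase and electronic energy are common to the four reaction energies.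

At B3LYP-D3(BJ)/def2-SVP the reaction energy of the 4-(trifluoromethyl)phenyl member is -67.5 kcal/mol and that of the isopropyl member -71.9 kcal/mol: the isopropyl member is lower in reaction energy by 4.4 kcal/mol.

The 4-(trifluoromethyl)phenyl member has a reaction energy of -58.7 kcal/mol at ωB97M-V/def2-TZVP, the isopropyl member one of -59.8 kcal/mol: the isopropyl member is lower in reaction energy by 1.1 kcal/mol.

The isopropyl member's reaction energy less the 4-(trifluoromethyl)phenyl member's equals the energy of an exchange on paper, in which the isopropyl member's reaction runs forwards and the 4-(trifluoromethyl)phenyl member's backwards.

The 4-(trifluoromethyl)phenyl member's reaction energy shifts by +8.8 kcal/mol between B3LYP-D3(BJ)/def2-SVP and ωB97M-V/def2-TZVP; the isopropyl member's shifts by +12.1 kcal/mol; the difference between the two changes by 3.3 kcal/mol, from -4.4 kcal/mol to -1.1 kcal/mol.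

For 566 pairs from 461 reactions of the class, the median sizes are 11.6 kcal/mol for the shift of a reaction energy and 0.6 kcal/mol for the change of a difference; in eight pairs out of ten the change stays at 1.8 kcal/mol or less; a lower member is named at B3LYP-D3(BJ)/def2-SVP in 435 pairs; at ωB97M-V/def2-TZVP that member stays lower in 374, gives way in none, and the call is too close in 61; this pair was itself counted.

In the case of one more pair from this class, take the difference as it stands at B3LYP-D3(BJ)/def2-SVP and use that value at ωB97M-V/def2-TZVP: eight pairs out of ten stay within 1.8 kcal/mol; the lower member stays the lower in 374 of 435 pairs that can be ranked; the 0.6 kcal/mol of a difference compares with 11.6 kcal/mol for a reaction energy on its own: at least double; whether either level is right in itself, these counts do not say.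

In this pair the difference changes by 3.3 kcal/mol, outside the rule's 1.8 kcal/mol; at B3LYP-D3(BJ)/def2-SVP as at ωB97M-V/def2-TZVP, the lower reaction energy belongs to the isopropyl member.

How often such an estimate holds was counted on some computed cases of the class; for further cases it may hold less often.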